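`Clc1ccc(-c2cc[n:5][c:4]([N:8]=[N+:6]=[N-:9])c2)cc1`

N5-N9 has to be made: the terminal nitrogen N9 of the azide group closes onto the ring nitrogen N5, and that is the one new bond in the drawing. No bond has to be broken outright. In the same step C4-N8 gains double-bond character: it is drawn as a single bond to the azide in the starting molecule and ends up as a bond inside the new ring.

Note to self on the starting molecule: it is `Clc1ccc(-c2cc[n:5][c:4]([N:8]=[N+:6]=[N-:9])c2)cc1`, a six-membered pyridine ring with two substituents. One is the azide group, a chain of three nitrogens running N8, N6, N9. N8 is bonded to C4, N6 in the middle carries the formal plus charge, and N9 at the end carries the formal minus charge. C4 is the ring carbon right next to N5. Walking from N5 through C4, N8 and N6 arrives at N9, so joining the two ends of that walk closes a ring.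

The other substituent is a para-chlorophenyl group. It sits on the ring carbon para to N5, and one unsubstituted ring carbon separates it from C4. It stands on none of the reacting atoms.

The product is `Clc1ccc(-c2cc[n:5]3[n:9][n:6][n:8][c:4]3c2)cc1`. It has a six-membered ring fused to a five-membered ring of four nitrogens and one carbon. Going round the new ring gives N5, N9, N6, N8, C4 and back to N5. N5 and C4 are the two fusion atoms, shared by both rings. The product is drawn with no formal charges. The para-chlorophenyl group stays on the same carbon, still para to N5, and the chlorine stays on its phenyl ring. Every atom of the starting molecule is still there, so this is an isomerisation within one molecule.

For this reaction's class there is a card, counted over 57 reactions that we computed ourselves; as drawn, each is an azide-tetrazole ring closure, and each has a path that joins its two ends; all of them start from a 2-azidopyridine with a group at position 4. The level is ωB97M-V/def2-TZVP//B3LYP-D3(BJ)/def2-SVP in the gas phase, the energies are electronic, and a barrier counts from the minimum at the reactant end of the path. The card's barriers have a median of 20.1 kcal/mol; eight of ten lie between 19.7 kcal/mol and 20.4 kcal/mol. As an estimate for a member left out, the median of the others has a mean absolute error of 0.2 kcal/mol; for 100% of the members it lies within two kcal/mol. Made without this reaction, the estimate is 20.1 kcal/mol. Calculated, the barrier is 20.2 kcal/mol. That lies inside the span of the card's middle eight tenths. The estimate came out 0.1 kcal/mol too low, a miss about as large as the card's mean error of 0.2 kcal/mol. At the saddle point, for N5-N9 eight of ten of the card's reactions have 1.97 Å to 1.99 Å, the card estimates 1.98 Å, and the calculation gives 1.98 Å. As judged by how far its bonds have changed, the saddle point is early.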